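`[CH2:1]=[N+:3]=[N-:7].c1coc([C:4]#[CH:5])n1>>c1coc([C:4]2=[CH:5][N:7]=[N:3][CH2:1]2)n1`

`[CH2:1]=[N+:3]=[N-:7].N#CC[C:4]#[CH:5]>>N#CC[C:4]1=[CH:5][N:7]=[N:3][CH2:1]1`

Each of the two reactions drawn here, read from left to right, is a 1,3-dipolar cycloaddition of a diazo compound to an alkyne.

The single change between the two structures is the group on C4: the oxazol-2-yl member carries an oxazole ring there, bonded through the ring carbon that stands between its oxygen and its nitrogen, and the cyanomethyl member carries a methylene carbon that bears a cyano group. C4 is one of the two alkyne carbons and gains a bond in the reaction: the changed group sits on a reacting atom. The other alkyne carbon, C5, bears a hydrogen. The partner in both members is diazomethane, a chain of three atoms: the methylene carbon C1, the central nitrogen N3 with a formal positive charge, and the end nitrogen N7 with a formal negative charge. Two bonds form, C1-C4 and N7-C5, and no bond breaks as drawn. C1-N3 drops to a single bond, and C4-C5, a triple bond in the alkyne, is a double bond in the product. Each product is a ring of five atoms, C1, C4, C5, N7 and N3, with double bonds at C4-C5 and N3-N7, a methylene group at C1, and the changed group on C4.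

The numbers compared are electronic energies in the gas phase; a barrier means, for both members, the height above the separated molecules; two barriers that lie 1.0 kcal/mol or less apart count as too close to call; no structure is optimised anew for either level: the geometries are those of B3LYP-D3(BJ)/def2-SVP.

At B3LYP-D3(BJ)/def2-SVP the barrier is 8.0 kcal/mol for the oxazol-2-yl member and 11.5 kcal/mol for the cyanomethyl member; the gap is 3.5 kcal/mol, and the lower barrier is the oxazol-2-yl member's.

The oxazol-2-yl member's barrier stands at 11.1 kcal/mol and the cyanomethyl member's at 14.8 kcal/mol at ωB97M-V/def2-TZVP: the two lie 3.7 kcal/mol apart, and the oxazol-2-yl member has the lower barrier.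

The barriers move by +3.1 kcal/mol for the oxazol-2-yl member and by +3.3 kcal/mol for the cyanomethyl member between B3LYP-D3(BJ)/def2-SVP and ωB97M-V/def2-TZVP; the gap between the two, counted as the cyanomethyl member's barrier less the oxazol-2-yl member's, changes from +3.5 kcal/mol to +3.7 kcal/mol, by 0.2 kcal/mol.

Taking the counted pairs of the class together, 327 pairs of 313 reactions, the median size of a barrier's move is 3.5 kcal/mol, that of a gap's move 0.4 kcal/mol; 1.1 kcal/mol or less is the move of eight gaps in ten; among the 226 pairs with a called gap at B3LYP-D3(BJ)/def2-SVP the order is the same at ωB97M-V/def2-TZVP for 209, the other way round for 4 and too close to call for 13; the count takes in this pair too.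

Should a further pair of this class come up, the gap at ωB97M-V/def2-TZVP is estimated as the gap at B3LYP-D3(BJ)/def2-SVP, plus or minus 1.1 kcal/mol in eight cases of ten; a barrier by itself moves by 3.5 kcal/mol in the median, at least twice as far as a gap (0.4 kcal/mol); these numbers are on the change of level alone, not on how true either level is.

This pair's gap moves by 0.2 kcal/mol, within the allowance of 1.1 kcal/mol; the order of the two holds, with the oxazol-2-yl member the lower at B3LYP-D3(BJ)/def2-SVP as at ωB97M-V/def2-TZVP.

How often such an estimate holds was counted on some computed cases of the class; for further cases it may hold less often.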